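`c1ccc([C:3]2=[CH:9][C:1](=[O:2])[C:4](=[O:5])[O:6]2)c(C2OCCO2)c1>>c1ccc([C:3]([CH:9]=[C:1]=[O:2])=[O:6])c(C2OCCO2)c1.[C-:4]#[O+:5]`

`Cc1ccccc1[C:3]1=[CH:9][C:1](=[O:2])[C:4](=[O:5])[O:6]1>>Cc1ccccc1[C:3]([CH:9]=[C:1]=[O:2])=[O:6].[C-:4]#[O+:5]`

Each of the two reactions drawn here, read from left to right, is a loss of carbon monoxide from a furan-2,3-dione to an alpha-oxoketene.

One change separates the two structures: the group ortho to the ring-bearing carbon of the benzene ring. The 1,3-dioxolan-2-yl member has a cyclic acetal there, a five-membered ring of two oxygens and three carbons, bonded through the carbon between its two oxygens. The methyl member has a plain methyl group at that spot.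

The rest of the drawing is shared. The benzene ring hangs on C3 of a five-membered ring that runs C3, C9, C1, C4, O6 and back to C3. C3 and C9 are joined by a double bond, C1 is a ketone carbon bearing O2, C4 is a carbonyl carbon bearing O5, and O6 is the ring oxygen, so C4 is the carbonyl of a cyclic ester.

The bond changes are the same in both members. Two bonds break, O6-C4 and C4-C1, and these are the two ring bonds at C4, so the ring opens and C4 leaves with O5. O6-C3 rises to a double bond, C1-C9 rises to a double bond, C4-O5 rises to a triple bond, and C9-C3 drops to a single bond. No new bond forms between atoms that were apart in the drawing.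

The changed group stands three bonds from C3, on the benzene carbon next to the one that bears C3, and none of its own bonds changes as drawn.

The products are carbon monoxide, made of C4 and O5, and an open chain: C3 is now a ketone carbon bearing O6 and the aryl ring, joined through C9 to C1, the ketene carbon bearing O2.

All barriers here are electronic energies in the gas phase; two barriers that lie 1.0 kcal/mol or less apart count as too close to call; either member's barrier starts from the reactant at its lowest located minimum; both levels are asked on one set of geometries, optimised at B3LYP-D3(BJ)/def2-SVP.

The 1,3-dioxolan-2-yl member comes to a barrier of 30.6 kcal/mol at M06-2X/def2-TZVP, the methyl member to one of 29.2 kcal/mol; the gap is 1.4 kcal/mol, and the lower barrier is the methyl member's.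

For the 1,3-dioxolan-2-yl member the barrier at ωB97M-V/def2-TZVP is 29.1 kcal/mol, for the methyl member it is 27.8 kcal/mol: the methyl member has the lower one, by 1.3 kcal/mol.

With the change of level the 1,3-dioxolan-2-yl member's barrier moves by -1.5 kcal/mol and the methyl member's by -1.4 kcal/mol; taken as the methyl member's barrier less the 1,3-dioxolan-2-yl member's, the gap is -1.4 kcal/mol at M06-2X/def2-TZVP and -1.3 kcal/mol at ωB97M-V/def2-TZVP, a move of 0.1 kcal/mol.

For the 345 pairs counted in this class, which 238 reactions make up, 1.2 kcal/mol is the median size of a barrier's move and 0.2 kcal/mol that of a gap's; eight of ten gaps move by 0.6 kcal/mol or less; counted over the 196 pairs whose gap is called at M06-2X/def2-TZVP: the same order at ωB97M-V/def2-TZVP in 186, the other order in none, too close to call in 10; the count holds this pair too.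

As for a further pair of this class, the gap at ωB97M-V/def2-TZVP is estimated as the gap at M06-2X/def2-TZVP, plus or minus 0.6 kcal/mol in eight cases of ten; the barriers themselves move at least twice as far: 1.2 kcal/mol in the median against 0.2 kcal/mol; how true either level is lies outside these numbers.

Worked on this pair: a move of 0.1 kcal/mol, within the 0.6 kcal/mol that eight of ten keep; the methyl member has the lower barrier at M06-2X/def2-TZVP and at ωB97M-V/def2-TZVP alike: the order holds.

How often such an estimate holds was counted on some computed cases of the class; for further cases it may hold less often.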